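Start with the groups, in the reaction as drawn: `C/C=[C:6](O)\[C:2](=[CH:3]\N)[NH2:4]>>C/C=[C:6](/O)[CH:3](N)[C-:2]=[NH2+:4]`. In the reactant, C6 bears a hydroxyl group and a double bond to a carbon that carries a methyl group and a hydrogen; next to it, C2 bears the amino group of N4 and a double bond to C3; C3 bears one hydrogen and a second amino group. Its class: steps of two public data sets, computed anew, in which bonds between the same elements form, break and change their order in the same pattern. The reactant is an open chain of five carbons with no ring and no formal charge. Its two carbon-carbon double bonds stand on either side of the C6-C2 single bond, so it is a diene, with the hydroxyl group on one double bond and an amino group on each carbon of the other. The reacting atoms are the three carbons C6, C2 and C3 and the nitrogen N4. C6-C2 breaks and C6-C3 forms, so C6 passes from one carbon of the old double bond to the other, and it brings its hydroxyl group and its own double bond with it. In the same step C2-C3 drops to a single bond and C2-N4 rises to a double bond. At the saddle point, three of the four labelled atoms form a ring, and a bond that changes lies outside it. No hydrogen changes place: C3 keeps its one hydrogen and N4 its two. The product, `C/C=[C:6](/O)[CH:3](N)[C-:2]=[NH2+:4]`, has a new carbon-carbon bond at C3, which now bears C6, C2, a hydrogen and its amino group; C2 is left with two neighbours, C3 and N4, with no hydrogen and a formal negative charge, and N4 carries a formal positive charge. Both barriers are electronic energies in the gas phase, counted from the minimum at the reactant end of the path, on geometries from B3LYP-D3(BJ)/def2-SVP. Between B3LYP/def2-SVP and B3LYP-D3(BJ)/def2-SVP this step's barrier moves by -0.7 kcal/mol: from 57.5 kcal/mol to 56.8 kcal/mol. The class's own record, 116 steps computed alike: a median move of -0.1 kcal/mol, eight of ten from -0.6 kcal/mol to +0.3 kcal/mol: this step lies under the lower end of that span. A small median move, -0.1 kcal/mol: what counts on a next step of this class computed alike is the allowance, 0.5 kcal/mol around the barrier at B3LYP/def2-SVP with the median added: it held in eight of ten or more of these steps. On this step itself 57.5 kcal/mol with the median added gives 57.4 kcal/mol, 0.6 kcal/mol from the 56.8 kcal/mol at B3LYP-D3(BJ)/def2-SVP: outside that allowance; without the median added the miss is 0.7 kcal/mol; this step is one of the 116 steps counted.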